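`C[C:3]#[CH:4].c1cc([S:8][OH:2])ccn1>>C/[CH:3]=[CH:4]/[S@:8](c1ccncc1)=[O:2]`

`C[C:3]#[CH:4].C1CCC([S:8][OH:2])C1>>C/[CH:3]=[CH:4]/[S@:8](C1CCCC1)=[O:2]`

One class holds both reactions shown: taken from left to right as drawn, either one is a syn addition of a sulfenic acid to an alkyne over five centres, giving the vinyl sulfoxide.

Single change between the two structures: the group on S8 is a 4-pyridyl ring in the 4-pyridyl member and a cyclopentyl ring in the cyclopentyl member. Left-hand side of each member: two molecules, the alkyne and the sulfenic acid. In the alkyne, C3 carries the methyl group, C4 carries the terminal hydrogen, and C3-C4 is a triple bond. In the acid, S8 holds the group and O2, and O2 holds H2. Right-hand side of each member: one molecule, the vinyl sulfoxide. New on the right, for both members: the C3-H2 bond and the C4-S8 bond. Gone on the right: the O2-H2 bond. C3-C4 is drawn as a double bond there, and the sulfur-oxygen bond, single on the left, is drawn double. The group sits on S8 on both sides, directly on an atom whose bonds change. In the 4-pyridyl member, the ring carbon bonded to S8 stands opposite the ring nitrogen, which puts that nitrogen further off. In the cyclopentyl member, a ring carbon bearing one hydrogen is bonded to S8.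

A difference of 1.0 kcal/mol or less is too close to call; above that, the lower reaction energy is the more negative or less positive one; the reaction energies compared come from the single level B3LYP-D3(BJ)/def2-SVP, for the gas phase; right-hand side less left-hand side, taken between the separate, relaxed molecules of the two sides: that is either member's reaction energy; the same structures, optimised at B3LYP-D3(BJ)/def2-SVP, are used for both kinds of energy, and the harmonic frequencies come from that level; each free energy is that of ideal gases at 1 atm and 298.15 K; both reactions join two molecules into one; the entropy lost with the free motion of two molecules enters only the free energy, with a plus sign.

The 4-pyridyl member's reaction energy in electronic energy amounts to -21.5 kcal/mol, the cyclopentyl member's to -27.7 kcal/mol: the cyclopentyl member is lower in reaction energy by 6.2 kcal/mol.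

The reaction energies in free energy are -7.6 kcal/mol (the 4-pyridyl member) and -13.2 kcal/mol (the cyclopentyl member); the difference comes to 5.6 kcal/mol, and the lower value belongs to the cyclopentyl member.

The cyclopentyl member's reaction energy less the 4-pyridyl member's equals the energy of an exchange on paper, in which the cyclopentyl member's reaction runs forwards and the 4-pyridyl member's backwards.

The 4-pyridyl member's reaction energy shifts by +13.9 kcal/mol between electronic energy and free energy; the cyclopentyl member's shifts by +14.5 kcal/mol; with its sign, the difference is -6.2 kcal/mol before and -5.6 kcal/mol after the change, 0.6 kcal/mol apart.

For this class the count runs over 217 pairs, which draw on 172 reactions: signs aside, the median is 14.9 kcal/mol for a reaction energy's shift and 0.4 kcal/mol for a difference's change, and 0.8 kcal/mol bounds the change in eight pairs out of ten; for the 144 pairs that can be ranked in electronic energy, the ranking in free energy is the same in 135, reversed in none and too close to call in 9; this pair was itself counted.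

If the pair is a new one of this class, take the difference as it stands in electronic energy and use that value in free energy: eight pairs out of ten stay within 0.8 kcal/mol; the ranking is kept in 135 of 144 ranked pairs; the 0.4 kcal/mol of a difference compares with 14.9 kcal/mol for a reaction energy on its own: at least double; whether the harmonic treatment is right in itself, these counts do not say.

The rule, applied to this pair, misses by 0.6 kcal/mol, within the 0.8 kcal/mol allowed; the ranking is the same both times: the cyclopentyl member lies lower in electronic energy and in free energy.

How often such an estimate holds was counted on some computed cases of the class; for further cases it may hold less often.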